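The forecaster thought first of a shift of a carbamoyl group from carbon to oxygen within one molecule. The structures themselves say this much. The reactant `C[C:2](C)([C:8](N)=[O:6])[C:5](N)=O` carries two methyl groups and two amide groups on C2. In the product `C[C:2](C)=[C:8](N)[O:6][C:5](N)=O` the amide carbon C5 is bonded to O6, the oxygen of the other amide group. Between the two pictures C2-C5 breaks and C5-O6 forms, while C2-C8 rises to a double bond and C8-O6 drops to a single bond. The reacting atoms C2, C8, O6 and C5 make up a ring of four at the saddle point, and the product side is one molecule.

The forecaster reasoned that a four-centre shift of an acyl carbon should be costly. In the forecaster's view the migrating carbon would have to bridge a carbon and an oxygen that lie apart while keeping some bonding to both. It reasoned that a shift of this kind would get no orbital help, so that the transition state should be only weakly stabilised. The forecaster held that some features should soften the cost. It thought that the release of one acyl group from the quaternary carbon would raise the reactant and so reduce the climb. The amino group on C8 was expected to support the loosening carbon-carbon bond, and the amino group on C5 was mistakenly expected to let that carbon accept the oxygen lone pair, though that group is a π donor and makes the carbonyl carbon less electrophilic. The forecaster assumed that the product would lie near the reactant in energy, so that the transition state should be central. It expected the breaking carbon-carbon bond to be stretched beyond a normal length and the forming carbon-oxygen bond to be still long.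

The geometry comes before the energies. At the saddle point the calculation gives lengths of 1.70 Å for C5-O6 and 2.15 Å for C2-C5 at the transition state. A word on the electronic measures is needed here: charges are IAO charges and bond orders are Wiberg bond orders in the IAO basis, at B3LYP-D3(BJ)/def2-SVP on the data set's geometries. In these terms the calculation gives C5-O6 with a bond order of 0.52 at the transition state and C2-C5 with a bond order of 0.34. The two bonds of the ring that are kept appear as C2-C8 with a bond order of 1.21 and C8-O6 with a bond order of 1.23. On how far each has come: C5-O6 stands at 51% of its change in bond order, and C2-C5 stands at 64% of its change in bond order. As a single figure for the pair, the two forming and breaking bonds have made 57% of their change in bond order on average. The charges that the calculation assigns in the ring include C5 with a charge of 0.52 e, C2 with a charge of -0.18 e and O6 with a charge of -0.45 e.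

The question of height needs a convention: unless something else is named, an energy here is an electronic energy at B3LYP-D3/TZVP in the gas phase, and a barrier is counted from the reactant as the data set optimised it on its own. The energies are the RGD1 data set's own, at B3LYP-D3/TZVP; the set assigned the saddle point to this reaction with a trained classifier and reports no path followed from it at a DFT level; bond orders and charges are ours, at B3LYP-D3(BJ)/def2-SVP on the data set's geometries. For the forward direction the calculation gives a barrier of 67.8 kcal/mol in electronic energy at B3LYP-D3/TZVP in the gas phase (above the reactant as the data set optimised it on its own). For the balance of the two sides it gives a reaction energy of 23.6 kcal/mol in electronic energy at B3LYP-D3/TZVP in the gas phase (between the molecules of the two sides, each as the data set optimised it on its own). At this level the product lies higher, relative to the reactant, than the forecaster assumed. The way back has a 44.2 kcal/mol reverse barrier in electronic energy at B3LYP-D3/TZVP in the gas phase (above the product as the data set optimised it on its own).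

The verdicts can now be taken item by item. On the height: the blind forecast of 45.0 kcal/mol for the barrier in electronic energy at B3LYP-D3/TZVP in the gas phase (above the reactant as the data set optimised it on its own) came out 22.8 kcal/mol too low. On the look of the saddle point: the blind forecast that the transition state would be central holds: the transition state is central. On the forming bond: the blind forecast of 2.00 Å for C5-O6 at the transition state came out 0.30 Å too long. On the breaking bond: the forecast of 2.10 Å for C2-C5 came out 0.05 Å too short, which counts as a hit.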